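The step `CC[C:6](=[O:5])[CH-:8][N+:7]#[C:3]c1ccco1>>CC[c:6]1[o:5][c:3](-c2ccco2)[n:7][cH:8]1` has one bond to make, C3-O5, and the drawing marks none as broken. The step drawn here, read from left to right, is a ring closure of a C-acyl nitrile ylide to an oxazole. On the left, N7 carries the formal positive charge and C8 the formal negative charge, and an open chain runs from O5 through C6, C8 and N7 to C3, which bears the furan ring. On the right, these five atoms form a neutral five-membered ring. Other drawn bonds of the chain change as well. C6-O5 drops to a single bond, and C8-C6 rises to a double bond. The bond C3-N7, drawn triple on the left, is drawn double in the ring. The ethyl group stays on C6 and the hydrogen on C8.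

The saddle point of this step and the minima on both sides were optimised at B3LYP-D3(BJ)/def2-SVP; each other level named below is a single point on those structures. How high is the barrier to making C3-O5 at the level of the optimisation? What number does each of the other levels give for this one saddle point, and how far does it lie from the first? Here the level is B3LYP-D3(BJ)/def2-SVP in the gas phase, energies are told in electronic energy and a barrier is measured from the reactant at its lowest located minimum, save where something else is named. The path from the reactant to the saddle point carries a barrier of 2.5 kcal/mol above the reactant at its lowest located minimum, in electronic energy at B3LYP-D3(BJ)/def2-SVP in the gas phase. The series of single points opens with a barrier of 2.1 kcal/mol above the reactant at its lowest located minimum, in electronic energy at B3LYP/6-31G(d)//B3LYP-D3(BJ)/def2-SVP in the gas phase. Next in the series comes a barrier of 3.7 kcal/mol above the reactant at its lowest located minimum, in electronic energy at M06-2X/6-311+G(d,p)//B3LYP-D3(BJ)/def2-SVP in the gas phase. The series closes with a barrier of 2.1 kcal/mol above the reactant at its lowest located minimum, in electronic energy at PBE0-D3(BJ)/def2-TZVP//B3LYP-D3(BJ)/def2-SVP in the gas phase.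

Now the reaction energies, which compare the two ends of the path. The optimised minima themselves yield a reaction energy of -37.8 kcal/mol between the reactant and the product, each at its lowest located minimum, in electronic energy at B3LYP-D3(BJ)/def2-SVP in the gas phase. The single points open with a reaction energy of -39.0 kcal/mol between the reactant and the product, each at its lowest located minimum, in electronic energy at B3LYP/6-31G(d)//B3LYP-D3(BJ)/def2-SVP in the gas phase. Next comes a reaction energy of -44.8 kcal/mol between the reactant and the product, each at its lowest located minimum, in electronic energy at M06-2X/6-311+G(d,p)//B3LYP-D3(BJ)/def2-SVP in the gas phase. The series closes with a reaction energy of -43.5 kcal/mol between the reactant and the product, each at its lowest located minimum, in electronic energy at PBE0-D3(BJ)/def2-TZVP//B3LYP-D3(BJ)/def2-SVP in the gas phase.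

How do the barriers from the single points stand against the barrier at the level of the optimisation? Set against B3LYP-D3(BJ)/def2-SVP, B3LYP/6-31G(d)//B3LYP-D3(BJ)/def2-SVP moves the barrier, counted from the reactant at its lowest located minimum, by 0.4 kcal/mol: the two values count as about the same; both barriers are in electronic energy in the gas phase. For the next single point, set against B3LYP-D3(BJ)/def2-SVP, M06-2X/6-311+G(d,p)//B3LYP-D3(BJ)/def2-SVP raises the barrier, counted from the reactant at its lowest located minimum, by 1.2 kcal/mol; both barriers are in electronic energy in the gas phase. For the one that closes the series, set against B3LYP-D3(BJ)/def2-SVP, PBE0-D3(BJ)/def2-TZVP//B3LYP-D3(BJ)/def2-SVP moves the barrier, counted from the reactant at its lowest located minimum, by 0.4 kcal/mol: the two values count as about the same; both barriers are in electronic energy in the gas phase.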